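The forecaster could see the structures, the bonds that change, the level and the medium. It could not see a single number from the calculation. I start where it started: `N#Cc1cccc([N+:9]#[C-:4])c1.C[c:8]1[n:6][n:10][c:2](C)[n:11][n:1]1>>C[C@@:8]12/[C:4](=[N:9]\c3cccc(C#N)c3)[C@@:2](C)([N:10]=[N:6]1)[N:11]=[N:1]2`. The step drawn here, read from left to right, is a [4+1] cycloaddition of an isocyanide to a 1,2,4,5-tetrazine. Partner A is `[C-:4]#[N+:9]c1cccc(C#N)c1`, which bears C4 and N9, and partner B is `C[c:8]1[n:6][n:10][c:2](C)[n:11][n:1]1`, which bears N1, C2, N6, C8, N10 and N11.

I read the drawing step by step. C4 is the terminal carbon of the isocyanide. It is bound to N9, and N9 carries the aryl ring with its cyano group. The ring of partner B has six atoms. C2 and C8 sit opposite each other in that ring, and each bears a methyl group. Two bonds form, C4-C8 and C4-C2, and both end on C4. So C4 becomes a one-atom bridge between C2 and C8. N9 ends as an imine nitrogen on C4. N1-N11 and N10-N6 are drawn as double bonds in the product.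

Now the forecaster's line of thought. The forecaster pictured C4 as a carbene-like carbon with a lone pair. The forecaster reasoned that four ring nitrogens would pull density away from C2 and C8. Those two carbons should then be open to attack by that lone pair. The forecaster judged that C4 would engage one ring carbon ahead of the other. The second bond should lag as the ring bends. It expected two clearly different lengths at the transition state, with C4-C2 the shorter and C4-C8 the longer. The forecaster argued that the barrier would be paid for by the lost stabilisation of the ring and by the cost of bending it. It put a figure on that barrier in kilocalories per mole. It also expected a transition state midway along the path. The new bonds should be partly formed by then, and the ring should have begun to pucker.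

I leave the forecast there and turn to energies. What follows is free energy (low modes after Grimme, 1 atm) at ωB97M-V/def2-TZVP on geometries from B3LYP-D3(BJ)/def2-SVP in the gas phase wherever nothing else is named, with each barrier counted from the complex of the two partners. The calculation gives a 25.4 kcal/mol barrier in free energy (low modes after Grimme, 1 atm) above the complex of the two partners at ωB97M-V/def2-TZVP//B3LYP-D3(BJ)/def2-SVP in the gas phase. The blind forecast of 22.0 kcal/mol for the barrier in free energy (low modes after Grimme, 1 atm) above the complex of the two partners at ωB97M-V/def2-TZVP//B3LYP-D3(BJ)/def2-SVP in the gas phase was 3.4 kcal/mol too low. For the whole step I get a reaction energy of 0.3 kcal/mol in free energy (low modes after Grimme, 1 atm) between the minima at the two ends of the path at ωB97M-V/def2-TZVP//B3LYP-D3(BJ)/def2-SVP in the gas phase.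

Now the two new bonds, one at a time. The optimised saddle point has C4-C8 at 2.05 Å at the transition state. The forecast of 2.55 Å for C4-C8 was 0.50 Å too long. The other forming bond shows C4-C2 at 2.06 Å. The forecast of 2.15 Å for C4-C2 was 0.09 Å too long, which counts as a hit. The guess of two clearly different lengths, with one bond lagging, does not hold: the lengths are almost equal. The two bonds finish with C4-C8 at 1.56 Å at the product end of the path and C4-C2 at 1.55 Å.

What motion crosses the saddle? I find a single imaginary frequency of 328i cm-1. In that mode, C4-C8 makes up 52% of the stretching of the two forming bonds in the imaginary mode, and C4-C2 makes up 48% of the stretching of the two forming bonds in the imaginary mode.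

Next, the electrons. By bond order is meant the Wiberg bond order in the IAO basis, by charge the IAO charge, at B3LYP-D3(BJ)/def2-SVP. The orbitals of the partners come up now. The gap from the HOMO of partner A to the LUMO of partner B at B3LYP-D3(BJ)/def2-SVP, 5.1 eV, is larger than the gap from the HOMO of partner B to the LUMO of partner A at B3LYP-D3(BJ)/def2-SVP, 4.0 eV. On the bridging carbon I see C4 with a charge of -0.09 e at the reactant end of the path and C4 with a charge of 0.08 e at the transition state. Partner A has given up 0.15 e of charge at the transition state, and partner B has taken up 0.15 e of charge at the transition state.

The remaining bonds deserve a look. The saddle point carries a bond order of 1.61 for N1-N11 at the transition state and a bond order of 1.60 for N10-N6. The old isocyanide link shows a bond order of 2.41 for C4-N9.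

One question is left: how far along is the step? The forming bonds show a bond order of 0.38 for C4-C8 and a bond order of 0.37 for C4-C2. C4-C8 stands at 43% of its change in bond order, and C4-C2 stands at 42% of its change in bond order. C4-C8 and C4-C2 are about equally far along at the transition state, with a synchronicity of 0.98 at the transition state. The two forming bonds have made 43% of their change in bond order on average at the transition state. The blind forecast that the transition state would be central holds: this is a central transition state.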